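Student: In this reaction of a sulfur compound, which bonds change, in which order, and how high is the barrier?

Tutor: Let us read the drawing before anything else. The reaction is `C[C:7](=[CH2:2])[CH2:4][S@:5](C)=[N:1]C(=O)c1c(F)c(F)c(F)c(F)c1F>>C[C:7]([CH2:2][N:1](C(=O)c1c(F)c(F)c(F)c(F)c1F)[S:5]C)=[CH2:4]`. On the left, S5 carries a methyl group and C4, and it is joined to N1 by a double bond. N1 in turn carries a carbonyl group, and the carbon of that carbonyl group bears a benzene ring with five fluorine atoms. C4 is a methylene group joined to C7. C7 bears a methyl group of its own and a double bond to C2, a terminal methylene group. Now read along the atoms: N1, S5, C4, C7, C2. On the right, the two ends of that chain, N1 and C2, are joined. N1 carries three groups there: the same carbonyl group, S5 with its methyl group, and C2. So C2-N1 forms and C4-S5 breaks. In the same step, C7-C4 rises to a double bond, and C2-C7 and N1-S5 each drop to a single bond.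

As drawn, from left to right, this step is a [2,3] rearrangement of an allyl sulfilimine to an N-allyl sulfenamide.

We can now follow the path from the reactant end, with two conventions in place. Unless something else is named, an energy here is an electronic energy at B3LYP-D3(BJ)/def2-SVP in the gas phase and a barrier is counted from the minimum at the reactant end of the path. Also, by bond order is meant the Wiberg bond order in the IAO basis, by charge the IAO charge.

Keep your eye on C2-N1 and C4-S5. 2% into the stretch of the path in which the bonds change, the electronic energy at B3LYP-D3(BJ)/def2-SVP in the gas phase stands at 4.2 kcal/mol above the minimum at the reactant end of the path; C2-N1 is 2.87 Å long (bond order 0.02), C4-S5 is 1.95 Å long (0.78).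

Where along the path does the transition state lie? The transition state lies at 55% of the stretch of the path in which the bonds change.

How high does it stand? The calculation gives a 12.9 kcal/mol barrier at B3LYP-D3(BJ)/def2-SVP in the gas phase, in electronic energy, above the minimum at the reactant end of the path. A second computed value sits beside it: a 25.2 kcal/mol barrier at ωB97M-V/def2-TZVP//B3LYP-D3(BJ)/def2-SVP in the gas phase, in electronic energy, above the minimum at the reactant end of the path.

How much of the change in the two bonds has happened at that saddle point? The two forming and breaking bonds have made 46% of their change in bond order at the transition state, on average: by that measure (under 40% early, over 60% late) it is central; where it lies on the way, in per cent of the stretch, is another measure.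

Which of the two, C2-N1 or C4-S5, has come further there? C4-S5 is further along than C2-N1 at the transition state.

And do these two bonds change together or one after the other? Along the path C2-N1 lags behind C4-S5. Along the path the bonds change in one stage.

Return to C2, N1, C4 and S5 once more. 97% into the stretch of the path in which the bonds change, the electronic energy at B3LYP-D3(BJ)/def2-SVP in the gas phase stands at 3.7 kcal/mol below the minimum at the reactant end of the path; C2-N1 is 1.57 Å long (bond order 0.88), C4-S5 is 2.86 Å long (0.04). At 97% of that stretch the path is not yet at its end: the energy there lies 20.8 kcal/mol above the minimum at the product end of the path. The step comes with a reaction energy of -24.5 kcal/mol at B3LYP-D3(BJ)/def2-SVP in the gas phase, in electronic energy, between the minima at the two ends of the path. The def2-SVP basis is too small for the bonds of oxidised sulfur. With the geometries unchanged, a better level, ωB97M-V/def2-TZVP, gives this step a reaction energy of -16.5 kcal/mol.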